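`CO/[CH:8]=[CH:2]/[CH:5]=[CH2:4].C[C:6](c1ccco1)=[S:7]>>CO[C@@H:8]1[CH:2]=[CH:5][CH2:4][C@@:6](C)(c2ccco2)[S:7]1`

`CO/[CH:8]=[CH:2]/[CH:5]=[CH2:4].C[C:6](c1ccccc1)=[S:7]>>CO[C@H:8]1[CH:2]=[CH:5][CH2:4][C@:6](C)(c2ccccc2)[S:7]1`

The two reactions drawn here belong to one class: read from left to right, each is a hetero-Diels-Alder reaction of a diene with a thiocarbonyl compound.

A single group separates the two structures: the substituent on C6 is a 2-furyl ring in the 2-furyl member and a phenyl ring in the phenyl member. The 2-furyl ring is a five-membered ring holding one oxygen atom, joined to C6 through the carbon next to that oxygen; the phenyl ring is a six-membered ring of carbon atoms. The diene is the same molecule in both members: a chain of four carbons in the sequence C4, C5, C2, C8, with double bonds C4-C5 and C2-C8, a methylene end at C4 and a methoxy group on C8. In the thiocarbonyl partner, C6 carries a methyl group and the varied ring and is double-bonded to S7. In both members two bonds form, C4-C6 and C8-S7, and no bond breaks outright. C4-C5, C2-C8 and C6-S7 each drop to a single bond, and C5-C2 rises to a double bond. The varied group stands directly on a reacting atom, C6, the atom that gains the new bond to C4. Each product is a six-membered ring of S7, C8, C2, C5, C4 and C6, with the methoxy group on C8 and the methyl group and the varied ring on C6.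

For either member a barrier is the height above the separated molecules; at 1.0 kcal/mol or less a gap counts as too close to call; all barriers here are electronic energies in the gas phase; both levels use one set of geometries, optimised at B3LYP-D3(BJ)/def2-SVP.

At B3LYP-D3(BJ)/def2-SVP the calculation gives 7.5 kcal/mol for the 2-furyl member and 6.0 kcal/mol for the phenyl member: the phenyl member has the lower barrier, by 1.5 kcal/mol.

The barriers at ωB97M-V/def2-TZVP are 13.1 kcal/mol for the 2-furyl member and 12.2 kcal/mol for the phenyl member: the two lie 0.9 kcal/mol apart, too close to call.

The barriers move by +5.6 kcal/mol for the 2-furyl member and by +6.2 kcal/mol for the phenyl member between B3LYP-D3(BJ)/def2-SVP and ωB97M-V/def2-TZVP; taken as the phenyl member's barrier less the 2-furyl member's, the gap is -1.5 kcal/mol at B3LYP-D3(BJ)/def2-SVP and -0.9 kcal/mol at ωB97M-V/def2-TZVP, a move of 0.6 kcal/mol.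

Over 80 counted pairs, made of 107 reactions of this class, the same change of level moves a barrier by 6.3 kcal/mol in the median and a pair's gap by 0.4 kcal/mol, sizes without sign; eight of ten gaps move by 0.8 kcal/mol or less; of the 57 pairs with a called gap at B3LYP-D3(BJ)/def2-SVP the order is the same at ωB97M-V/def2-TZVP for 50, the other way round for none and too close to call for 7; this pair is one of those counted.

Should a further pair of this class come up, the gap at ωB97M-V/def2-TZVP is estimated as the gap at B3LYP-D3(BJ)/def2-SVP, plus or minus 0.8 kcal/mol in eight cases of ten; a barrier by itself moves by 6.3 kcal/mol in the median, at least twice as far as a gap (0.4 kcal/mol); what is counted is what the change of level does to a pair's gap, not the error of either level.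

This pair's own move of the gap, 0.6 kcal/mol, lies within the 0.8 kcal/mol that covers eight cases of ten; and the order that is called at B3LYP-D3(BJ)/def2-SVP cannot be called at ωB97M-V/def2-TZVP.

How often such an estimate holds was counted on some computed cases of the class; for further cases it may hold less often.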